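In `C[CH2:4][OH:5].FC(F)(F)c1cccc(C[CH:1]=[O:9])c1>>C[CH:4]=[O:5].FC(F)(F)c1cccc(C[CH2:1][OH:9])c1`, the bonds to be made are H4-C1 and H5-O9, and the bonds to be broken are H4-C4 and O5-H5. So H4 leaves C4 of the alcohol for C1 of the carbonyl partner, and H5 leaves O5 for O9. C4-O5 rises to a double bond, and C1-O9 drops to a single bond. The trifluoromethyl group stands on the benzene ring, and a methylene group joins that ring to C1.

As drawn, from left to right, this step is an uncatalysed transfer of two hydrogens from an alcohol to a carbonyl group.

The saddle point and the minima on both sides were optimised at B3LYP-D3(BJ)/def2-SVP in the gas phase. Every other level in this text is a single point on those geometries. How high is the barrier on these structures, and what is the reaction energy? What does each of the other levels give for these two quantities?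

The level is B3LYP-D3(BJ)/def2-SVP in the gas phase, the energies are given in electronic energy and a barrier is counted from the complex of the two partners, unless something else is named. The calculation arrives at a 31.5 kcal/mol barrier above the complex of the two partners, in electronic energy at B3LYP-D3(BJ)/def2-SVP in the gas phase. Beside that barrier stands a reaction energy that comes to 0.4 kcal/mol between the minima at the two ends of the path, in electronic energy at B3LYP-D3(BJ)/def2-SVP in the gas phase.

One basis set after another comes next. What does B3LYP-D3(BJ)/6-31G(d) give for this saddle point? On those geometries it yields a 34.1 kcal/mol barrier above the complex of the two partners, in electronic energy at B3LYP-D3(BJ)/6-31G(d)//B3LYP-D3(BJ)/def2-SVP in the gas phase. Alongside it comes a reaction energy that comes to 0.6 kcal/mol between the minima at the two ends of the path, in electronic energy at B3LYP-D3(BJ)/6-31G(d)//B3LYP-D3(BJ)/def2-SVP in the gas phase. With B3LYP-D3(BJ)/def2-SVP as the reference, B3LYP-D3(BJ)/6-31G(d)//B3LYP-D3(BJ)/def2-SVP gives a barrier, counted from the complex of the two partners, that is 2.6 kcal/mol higher, in electronic energy in the gas phase.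

And what comes out with B3LYP-D3(BJ)/def2-TZVP? Here the step has a 31.3 kcal/mol barrier above the complex of the two partners, in electronic energy at B3LYP-D3(BJ)/def2-TZVP//B3LYP-D3(BJ)/def2-SVP in the gas phase. The two ends of the step are separated by a reaction energy that comes to -0.6 kcal/mol between the minima at the two ends of the path, in electronic energy at B3LYP-D3(BJ)/def2-TZVP//B3LYP-D3(BJ)/def2-SVP in the gas phase. With B3LYP-D3(BJ)/def2-SVP as the reference, B3LYP-D3(BJ)/def2-TZVP//B3LYP-D3(BJ)/def2-SVP moves the barrier, counted from the complex of the two partners, by no more than 0.2 kcal/mol, in electronic energy in the gas phase: the two values count as about the same.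

Now one functional after another, beginning with M06-2X/def2-TZVP. What does it give on those geometries? The computed step shows a 33.2 kcal/mol barrier above the complex of the two partners, in electronic energy at M06-2X/def2-TZVP//B3LYP-D3(BJ)/def2-SVP in the gas phase. Its companion is a reaction energy that comes to -1.3 kcal/mol between the minima at the two ends of the path, in electronic energy at M06-2X/def2-TZVP//B3LYP-D3(BJ)/def2-SVP in the gas phase. With B3LYP-D3(BJ)/def2-SVP as the reference, M06-2X/def2-TZVP//B3LYP-D3(BJ)/def2-SVP gives a barrier, counted from the complex of the two partners, that is 1.7 kcal/mol higher, in electronic energy in the gas phase.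

The next name is ωB97M-V/def2-TZVP. What are its two values for the step? On these structures it yields a 35.0 kcal/mol barrier above the complex of the two partners, in electronic energy at ωB97M-V/def2-TZVP//B3LYP-D3(BJ)/def2-SVP in the gas phase. With that barrier goes a reaction energy that comes to -0.9 kcal/mol between the minima at the two ends of the path, in electronic energy at ωB97M-V/def2-TZVP//B3LYP-D3(BJ)/def2-SVP in the gas phase. With B3LYP-D3(BJ)/def2-SVP as the reference, ωB97M-V/def2-TZVP//B3LYP-D3(BJ)/def2-SVP gives a barrier, counted from the complex of the two partners, that is 3.5 kcal/mol higher, in electronic energy in the gas phase.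

One level remains, ωB97X-D/def2-SVP. What does it give for the transfer of H5 and H4? On the same geometries it comes to a 33.6 kcal/mol barrier above the complex of the two partners, in electronic energy at ωB97X-D/def2-SVP//B3LYP-D3(BJ)/def2-SVP in the gas phase. Beside it stands a reaction energy that comes to -0.4 kcal/mol between the minima at the two ends of the path, in electronic energy at ωB97X-D/def2-SVP//B3LYP-D3(BJ)/def2-SVP in the gas phase. With B3LYP-D3(BJ)/def2-SVP as the reference, ωB97X-D/def2-SVP//B3LYP-D3(BJ)/def2-SVP gives a barrier, counted from the complex of the two partners, that is 2.1 kcal/mol higher, in electronic energy in the gas phase.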